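Let us start with what the two paths share. On the board we have one diene, `Cl[C:5]1=[CH:7][CH:4]=[CH:8]C1`, and one alkyne, `O=[N+]([O-])[C:1]#[C:6]C(F)(F)F`. The diene is a five-membered ring: C5 carries the chlorine, a double bond joins C5 to C7, another joins C4 to C8, and a methylene closes the ring between C8 and C5. The alkyne has the nitro group on C1 and the trifluoromethyl group on C6, with a triple bond between these two carbons.

Whichever way the two molecules meet, the ends of the diene, C5 and C8, take up the two alkyne carbons, and two bonds form. In both products C7-C4 rises to a double bond, C5-C7 and C4-C8 drop to a single bond, and C1-C6 is drawn double where it was drawn triple. Trace the new skeleton: C5, C7, C4, C8 and the two alkyne carbons make a six-membered ring, and the methylene spans C5 and C8. The chlorine stays on C5, the nitro group on C1 and the trifluoromethyl group on C6. Nothing leaves. At the transition state of either path the reacting atoms form a ring of six atoms.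

The paths part over the pairing. The ortho path is `Cl[C:5]1=[CH:7][CH:4]=[CH:8]C1.O=[N+]([O-])[C:1]#[C:6]C(F)(F)F>>O=[N+]([O-])[C:1]1=[C:6](C(F)(F)F)[C@H:8]2C[C@:5]1(Cl)[CH:7]=[CH:4]2`: C5 bonds to C1 and C8 bonds to C6, and the carbon with the chlorine ends up joined to the carbon with the nitro group. The meta path is `Cl[C:5]1=[CH:7][CH:4]=[CH:8]C1.O=[N+]([O-])[C:1]#[C:6]C(F)(F)F>>O=[N+]([O-])[C:1]1=[C:6](C(F)(F)F)[C@:5]2(Cl)C[C@H:8]1[CH:4]=[CH:7]2`: C5 bonds to C6 and C8 bonds to C1, and the carbon with the chlorine ends up joined to the carbon with the trifluoromethyl group.

Let us put our questions on the board. Which pairing has the smaller barrier, and by how much? Do the two products differ in energy? How evenly do the two new bonds grow on each path?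

For the saddle points, by bond order is meant the Wiberg bond order in the IAO basis, by charge the IAO charge, at B3LYP-D3(BJ)/def2-SVP. Where on the path do they stand? The transition state is early in both paths.

Take the ortho saddle point, where C5-C1 and C8-C6 are forming. The alkyne carbons carry 0.00 e on C1 at the ortho transition state and -0.09 e on C6. Now take the meta saddle point, where C5-C6 and C8-C1 are forming. Here the alkyne carbons carry 0.01 e on C1 at the meta transition state and -0.11 e on C6.

Now for the heights of these two saddle points. What follows is electronic energy at ωB97M-V/def2-TZVP on geometries from B3LYP-D3(BJ)/def2-SVP in the gas phase, with each barrier counted from the separated molecules, wherever nothing else is named. In the calculation, going from the meta path to the ortho path lowers the barrier in electronic energy above the separated molecules at ωB97M-V/def2-TZVP//B3LYP-D3(BJ)/def2-SVP in the gas phase by 1.2 kcal/mol, from 5.6 kcal/mol to 4.4 kcal/mol. The ortho path is favoured over the meta path, of the paths computed.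

What about the two products on the board? The reaction energy in electronic energy between the separate, relaxed molecules of the two sides at ωB97M-V/def2-TZVP//B3LYP-D3(BJ)/def2-SVP in the gas phase on the meta path, -56.3 kcal/mol, and that on the ortho path, -56.3 kcal/mol, are about the same.

Next we set the two saddle points side by side. The two paths are about the same in the mean share of their change in bond order that the two forming bonds have made, the charge on C5 and the charge on C8, all at the transition state. How evenly have the two new bonds come along on each path? The synchronicity at the ortho transition state, 0.61, is smaller than that at the meta transition state, 0.87. On the ortho path, which of the two new bonds has come further? At the ortho transition state, C5-C1 is less advanced than C8-C6.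

Last, we read the barriers once more at the level of the geometry optimisations: the barrier in electronic energy above the separated molecules at B3LYP-D3(BJ)/def2-SVP in the gas phase on the ortho path, -1.8 kcal/mol, is lower than that on the meta path, 0.3 kcal/mol.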